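In the step `C[C@@H:1]([O:3]O)[C:9](N)(N)[OH:4]>>C[C@H:1]([OH:4])[C:9](N)(N)[O:3]O`, the reactant `C[C@@H:1]([O:3]O)[C:9](N)(N)[OH:4]` is an open-chain molecule with its reacting groups on neighbouring carbons: C1 carries a hydroperoxy group through O3, and C9, bonded directly to C1, carries a hydroxyl group through O4. The bonds that change in this step: two carbon-oxygen bonds form and two carbon-oxygen bonds break; the members of its class, steps that start from one molecule, drawn from two public data sets and recomputed here, share this pattern. In the steps of one class the same bonds change and the same ones share an atom; the members have at most 9 non-hydrogen atoms. C1 is a stereocentre: beside O3 and C9 it bears a methyl group and one hydrogen. C9 bears no hydrogen; its neighbours are C1, O4 and the nitrogens of two amino groups. O3 has a terminal oxygen as its second neighbour, and that oxygen bears a hydrogen, while O4 has a hydrogen as its second neighbour. All four changing bonds lie among C1, O3, C9 and O4: C1-O3 and C9-O4 break, and C9-O3 and C1-O4 form, in the same step. At the saddle point these reacting atoms form a ring of four atoms. The product `C[C@H:1]([OH:4])[C:9](N)(N)[O:3]O` has the hydroxyl group on C1 through O4 and the hydroperoxy group on C9 through O3, and the configuration drawn at C1 is the opposite of the one drawn in the reactant. Both barriers are electronic energies in the gas phase, counted from the minimum at the reactant end of the path, on geometries from B3LYP-D3(BJ)/def2-SVP. From B3LYP-D3(BJ)/def2-SVP to ωB97M-V/def2-TZVP this step's barrier goes from 61.1 kcal/mol to 66.1 kcal/mol: by +5.0 kcal/mol. The class's own record, 127 steps computed alike: a median move of +3.4 kcal/mol, eight of ten from +0.9 kcal/mol to +5.3 kcal/mol: this step lies inside that span. Take the barrier at B3LYP-D3(BJ)/def2-SVP of a next step computed alike and add the median of its class; the barrier at ωB97M-V/def2-TZVP should lie within 2.5 kcal/mol of that: in the class itself that held for eight of ten or more of the steps. 5.0 kcal/mol is this step's miss with nothing added, 1.6 kcal/mol its miss with the median added (61.1 kcal/mol gives 64.5 kcal/mol, against 66.1 kcal/mol at ωB97M-V/def2-TZVP); the second is within the allowance. This step belongs to the 127 steps counted.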